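Study notes on one step, drawn out in full: `CCC[CH2:6]/[CH:7]=[CH:4]\[CH:9]=[CH:8]/[CH:1]=[CH2:5]>>CCC/[CH:6]=[CH:7]/[CH:4]=[CH:9]\[CH:8]=[CH:1]/[CH3:5]`.

The forecaster reasoned straight away that H6 would leave C6 and land on C5, at the far end of the three double bonds.

As drawn, from left to right, this step is a [1,7]-sigmatropic hydrogen shift.

Reading the drawing: H6 sits on C6, the saturated carbon that carries the propyl group, and C5 is the methylene end of the chain. H6-C6 breaks and H6-C5 forms. In the same step C6-C7, C4-C9 and C8-C1 rise to double bonds, while C7-C4, C9-C8 and C1-C5 drop to single bonds.

Now the forecast, in the order it was built. The forecaster reasoned that the two cis internal double bonds would let the chain coil into a helix and carry H6 across to C5. It argued that this coiled path should be the thermally allowed one, and that the barrier should stay within reach. The propyl group on C6 was expected to help slightly. The forecaster expected a slightly favourable step and a symmetric transfer of the hydrogen, so the transition state should be central, with H6 roughly midway between the two carbons. It reasoned that C6 is the more substituted end and that the product is somewhat favoured, so H6-C6 should be a little shorter than H6-C5. Both bonds should be clearly stretched from a normal carbon-hydrogen bond.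

On to the calculation, with the convention settled once: barriers are counted from the reactant at its lowest located minimum; unless something else is named they are given in electronic energy, in the gas phase, at ωB97M-V/def2-TZVP//B3LYP-D3(BJ)/def2-SVP.

For the climb to the saddle point, the calculation gives a 27.3 kcal/mol barrier in electronic energy above the reactant at its lowest located minimum at ωB97M-V/def2-TZVP//B3LYP-D3(BJ)/def2-SVP in the gas phase. The blind forecast of 24.0 kcal/mol for the barrier in electronic energy above the reactant at its lowest located minimum at ωB97M-V/def2-TZVP//B3LYP-D3(BJ)/def2-SVP in the gas phase lies 3.3 kcal/mol under the calculated value.

The step as a whole carries a -2.7 kcal/mol reaction energy in electronic energy between the separate, relaxed molecules of the two sides at ωB97M-V/def2-TZVP//B3LYP-D3(BJ)/def2-SVP in the gas phase.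

Next, the saddle point itself, which has a single imaginary frequency of 1457i cm-1. Of the stretching of the two forming and breaking bonds in the imaginary mode, H6-C6 makes up 50%.

Lengths, breaking side: the computed path has H6-C6 measuring 1.11 Å at the reactant end of the path and H6-C6 measuring 1.36 Å at the transition state. The forecast of 1.42 Å for H6-C6 is 0.06 Å longer than the calculated value and counts as a hit.

Forming side: here the path has H6-C5 measuring 1.11 Å at the product end of the path and H6-C5 measuring 1.38 Å at the transition state. The forecast of 1.46 Å for H6-C5 is 0.08 Å longer than the calculated value and counts as a hit.

Side by side, H6-C5 at the transition state, 1.38 Å, and H6-C6, 1.36 Å, are about the same.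

A definition for everything below: by bond order is meant the Wiberg bond order in the IAO basis, by charge the IAO charge, at B3LYP-D3(BJ)/def2-SVP.

The two bonds to H6 show a bond order of 0.46 for H6-C6 at the transition state and a bond order of 0.44 for H6-C5. Then the chain. The three bonds drawn single in the reactant show a bond order of 1.33 for C6-C7, a bond order of 1.40 for C4-C9 and a bond order of 1.44 for C8-C1. The three drawn double in the reactant show a bond order of 1.47 for C7-C4, a bond order of 1.43 for C9-C8 and a bond order of 1.38 for C1-C5.

Charges, each atom at both points: H6 carries a charge of 0.13 e on H6 at the reactant end of the path and a charge of 0.15 e on H6 at the transition state. C6 carries a charge of -0.23 e on C6 at the reactant end of the path and a charge of -0.17 e on C6 at the transition state. C5 carries a charge of -0.28 e on C5 at the reactant end of the path and a charge of -0.33 e on C5 at the transition state.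

Finally, how far the bonds have come. H6-C6 stands at 50% of its change in bond order, and H6-C5 stands at 47% of its change in bond order. The two forming and breaking bonds have made 48% of their change in bond order on average, with a synchronicity of 0.96 at the transition state. At the transition state, H6-C6 and H6-C5 are about equally far along. Along the path the bonds change in one stage.

The blind forecast that the transition state would be central holds: this is a central transition state.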